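`N[c:2]1o[cH:8][c:1](N)[cH:4]1`

Both starting materials are furans with an amino group on C1, and they differ only in the group on C2: `Nc1coc(N)c1` has a second amino group there, `Cc1cc(N)co1` a methyl group. As drawn for the amino member, the step is `N[c:2]1o[cH:8][c:1](N)[cH:4]1>>N[C@@:2]12O[C@@H:8]1[C:1](N)=[CH:4]2`. C2 and C8 are the two ring carbons bonded to the ring oxygen. The bond C2-C8 forms across the ring, and the oxygen ends up in a three-membered ring fused to a four-membered one. The varied group sits directly on an atom that gains a bond.

The forecaster reasoned that a group on a reacting carbon would be felt strongly at the transition state. It reasoned that C2 should become short of electrons as the ring is disrupted, and that the lone pair of an amino nitrogen could feed into that shortage where a methyl group would offer little. The forecaster thought that nitrogen and oxygen on the same tetrahedral carbon would stabilise each other, and that this help should be only partly developed at the transition state. The forecaster therefore expected the amino furan to reach its transition state more easily, with a gap that would stay limited.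

A word on conventions: unless something else is named, an energy here is an electronic energy at ωB97M-V/def2-TZVP on geometries from B3LYP-D3(BJ)/def2-SVP in the gas phase, and a barrier is counted from the minimum at the reactant end of the path. On which member it is, the blind forecast that the amino member would have the lower barrier holds: the barrier in electronic energy above the minimum at the reactant end of the path at ωB97M-V/def2-TZVP//B3LYP-D3(BJ)/def2-SVP in the gas phase for the amino member, 75.1 kcal/mol, is lower than that for the methyl member, 90.2 kcal/mol. Between the two members, the barrier in electronic energy above the minimum at the reactant end of the path at ωB97M-V/def2-TZVP//B3LYP-D3(BJ)/def2-SVP in the gas phase of the amino member lies 15.1 kcal/mol below that of the methyl member. The blind forecast of 3.0 kcal/mol for the gap by which the amino member would lie below the other, both barriers taken in electronic energy above the minimum at the reactant end of the path at ωB97M-V/def2-TZVP//B3LYP-D3(BJ)/def2-SVP in the gas phase, came out 12.1 kcal/mol too small.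

Now the transition states, starting with the bond that touches the varied carbon. For what follows, by bond order is meant the Wiberg bond order in the IAO basis, at B3LYP-D3(BJ)/def2-SVP. For the closing bond, the share of its change in bond order that C2-C8 has made at the transition state of the methyl member, 40%, is smaller than that at the transition state of the amino member, 47%. As to the place of the saddle point along the path, the transition state is central in both members.

Where does the step end? In the calculation, the reaction energy in electronic energy between the minima at the two ends of the path at ωB97M-V/def2-TZVP//B3LYP-D3(BJ)/def2-SVP in the gas phase for the methyl member, 57.0 kcal/mol, and that for the amino member, 57.9 kcal/mol, are about the same.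

The geometries have energies of their own. There the amino member shows a barrier of 77.2 kcal/mol in electronic energy above the minimum at the reactant end of the path at B3LYP-D3(BJ)/def2-SVP in the gas phase for the amino member. The methyl member has a barrier of 92.5 kcal/mol in electronic energy above the minimum at the reactant end of the path at B3LYP-D3(BJ)/def2-SVP in the gas phase for the methyl member.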